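What can be read off before anything is computed? The diene `Br/[CH:4]=[CH:1]/[CH:3]=[CH2:9]` carries a bromine on C4, at one end of its four-carbon chain, and its other end, C9, is a bare methylene. The dienophile `CO/[CH:8]=[CH:5]/C#N` has a methoxy group on C8 and a cyano group on C5, one on each carbon of its double bond. Both molecules have two different ends, so two ways of joining them exist.

What does each way make? On the ortho paths, C9-C8 and C4-C5 form, as drawn here for the endo ortho path: `Br/[CH:4]=[CH:1]/[CH:3]=[CH2:9].CO/[CH:8]=[CH:5]/C#N>>CO[C@@H:8]1[CH2:9][CH:3]=[CH:1][C@@H:4](Br)[C@H:5]1C#N`. Bromine and cyano then stand on neighbouring ring carbons. On the meta paths, C9-C5 and C4-C8 form, as drawn here for the exo meta path: `Br/[CH:4]=[CH:1]/[CH:3]=[CH2:9].CO/[CH:8]=[CH:5]/C#N>>CO[C@H:8]1[C@@H:4](Br)[CH:1]=[CH:3][CH2:9][C@@H:5]1C#N`. Bromine and methoxy then stand on neighbouring ring carbons. Each way of joining goes by two names, endo and exo, with the same bonds forming and a different configuration in the product: `CO[C@@H:8]1[CH2:9][CH:3]=[CH:1][C@@H:4](Br)[C@H:5]1C#N` for endo ortho against `CO[C@H:8]1[CH2:9][CH:3]=[CH:1][C@@H:4](Br)[C@@H:5]1C#N` for exo ortho, `CO[C@H:8]1[C@H:4](Br)[CH:1]=[CH:3][CH2:9][C@@H:5]1C#N` for endo meta against `CO[C@H:8]1[C@@H:4](Br)[CH:1]=[CH:3][CH2:9][C@@H:5]1C#N` for exo meta. Each product holds a six-membered ring with a double bond between C1 and C3. On all four paths C3-C1 rises to a double bond, while C9-C3, C1-C4 and C8-C5 each drops to a single bond.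

Which way should the two molecules join? The forecaster reasoned that the methoxy and cyano groups would polarise the double bond and make C8 the carbon most eager to accept electron density. It reasoned that the bromine on C4 would enlarge the reactivity at C9. The forecaster expected that pairing C9 with C8 would put both ortho paths below both meta paths. Within each pairing, the forecaster expected that endo would edge out exo, by less than the gap between the pairings.

Unless something else is named, an energy here is an electronic energy at ωB97M-V/def2-TZVP on geometries from B3LYP-D3(BJ)/def2-SVP in the gas phase and a barrier is counted from the separated molecules. The blind forecast that the barriers would rise in the order the endo ortho path, the exo ortho path, the endo meta path and the exo meta path does not hold: in rising order of the barrier in electronic energy above the separated molecules at ωB97M-V/def2-TZVP//B3LYP-D3(BJ)/def2-SVP in the gas phase: the exo meta path, 22.5 kcal/mol; the endo meta path, 24.4 kcal/mol, and the endo ortho path, 24.6 kcal/mol, about the same; the exo ortho path, 25.7 kcal/mol.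

Four heights alone say nothing about the structures behind them, so what do the saddle points look like? Bond orders are Wiberg bond orders in the IAO basis, at B3LYP-D3(BJ)/def2-SVP. How far have the new bonds come? C9-C8 has made 39% of its change in bond order at the transition state of the endo ortho path, and C4-C5 has made 36% of its change in bond order. At the transition state of the endo ortho path, C9-C8 and C4-C5 are about equally far along. The same saddle point has a synchronicity of 0.96 at the transition state of the endo ortho path. The transition state of the endo ortho path is early.

Does the other name on the same pair of bonds change this picture? C9-C8 has made 47% of its change in bond order at the transition state of the exo ortho path, and C4-C5 has made 34% of its change in bond order. On average the two forming bonds stand at 41% of their change in bond order. This saddle point has a synchronicity of 0.84 at the transition state of the exo ortho path, and the transition state of the exo ortho path is central.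

And what of the other pair of bonds? C9-C5 has made 41% of its change in bond order at the transition state of the exo meta path, and C4-C8 has made 35% of its change in bond order. C9-C5 has made 41% of its change in bond order at the transition state of the endo meta path, and C4-C8 has made 34% of its change in bond order. The two saddle points have a synchronicity of 0.93 at the transition state of the exo meta path and a synchronicity of 0.90 at the transition state of the endo meta path. The transition state of the exo meta path is early, and the transition state of the endo meta path is early.

What separates the two meta paths, with the same two bonds forming? The barrier in electronic energy above the separated molecules at ωB97M-V/def2-TZVP//B3LYP-D3(BJ)/def2-SVP in the gas phase of the endo meta path lies 1.9 kcal/mol above that of the exo meta path. The exo meta path is favoured over the endo meta path, of the paths computed. How do the ortho paths stand against that same reference? The barrier in electronic energy above the separated molecules at ωB97M-V/def2-TZVP//B3LYP-D3(BJ)/def2-SVP in the gas phase of the endo ortho path lies 2.1 kcal/mol above that of the exo meta path. The barrier in electronic energy above the separated molecules at ωB97M-V/def2-TZVP//B3LYP-D3(BJ)/def2-SVP in the gas phase of the exo ortho path lies 3.2 kcal/mol above that of the exo meta path. All four paths span a range of 3.2 kcal/mol between the lowest and the highest value of the barrier in electronic energy above the separated molecules at ωB97M-V/def2-TZVP//B3LYP-D3(BJ)/def2-SVP in the gas phase in the series.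

What of the energies from the method that made the geometries? It comes to a barrier of 16.8 kcal/mol in electronic energy above the separated molecules at B3LYP-D3(BJ)/def2-SVP in the gas phase on the exo meta path. Beside that stands a barrier of 18.2 kcal/mol in electronic energy above the separated molecules at B3LYP-D3(BJ)/def2-SVP in the gas phase on the endo meta path. Then comes a barrier of 19.0 kcal/mol in electronic energy above the separated molecules at B3LYP-D3(BJ)/def2-SVP in the gas phase on the endo ortho path. Next comes a barrier of 19.7 kcal/mol in electronic energy above the separated molecules at B3LYP-D3(BJ)/def2-SVP in the gas phase on the exo ortho path.

One question remains, on the far side of each saddle point: what do the finished rings release? In rising order of the reaction energy in electronic energy between the separate, relaxed molecules of the two sides at ωB97M-V/def2-TZVP//B3LYP-D3(BJ)/def2-SVP in the gas phase: the endo meta path, -41.8 kcal/mol, and the exo meta path, -41.8 kcal/mol, about the same; the endo ortho path, -40.2 kcal/mol, and the exo ortho path, -40.0 kcal/mol, about the same.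

Does the reaction energy go along with the barrier here?

Among the four paths, in every pair that differs in both, the lower barrier in electronic energy above the separated molecules at ωB97M-V/def2-TZVP//B3LYP-D3(BJ)/def2-SVP in the gas phase goes with the lower reaction energy between the separate, relaxed molecules of the two sides; in two further pairs the barrier differs though the reaction energy does not.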